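The forecaster had the structures of both reactants and the product before it, together with the list of bonds that change; it had no number from the calculation. The reaction as drawn is `C[C@@]1(c2ccccc2)Oc2nc[nH]c([c:8]2[C:1]1=[CH2:7])=O.C[C:2](C)C>>[C@]1(c2ccccc2)(Oc2[c:8]([C:1]1[CH2:7][C:2](C)(C)C)c(=O)[nH]cn2)C`. As drawn, the step is an attack of a carbon radical on the methylene end of a vinyl arene. The substrate holds a five-membered ring fused to a six-membered ring, and the five-membered ring bears a methyl group and a phenyl group on one carbon and an exocyclic methylene group on another. C7 is that methylene carbon, joined by a double bond to the ring carbon C1, and C1 is bonded to the ring-fusion carbon C8. The new bond C7-C2 forms to the central carbon of the tert-butyl radical, C7-C1 becomes a single bond, and the product carries its unpaired electron on C1.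

The forecaster reasoned that the tert-butyl radical would attack C7 and leave a well stabilised radical on C1. It reasoned that this radical would be tertiary and, mistakenly, that its spin could delocalise through C8 into the conjugated carbonyl system; the carbonyl group is in fact cross-conjugated, and the spin can spread instead to the other ring-fusion carbon. The forecaster judged the tert-butyl radical to be strongly nucleophilic and the alkene to be conjugated to an electron-poor ring. Polar charge transfer from radical to alkene should therefore help the addition. A sigma bond gained at the cost of a pi bond should make the step clearly exothermic, and the transition state should therefore be early. The three methyl groups of the radical should still cost some repulsion, and that repulsion should keep the addition from being barrierless. The forecaster assumed that the soft modes between the two partners would stiffen at the transition state, and it reasoned that this would add to the electronic barrier. An early geometry should imply a long forming bond between C7 and C2.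

OrbMol v2 (a neural network potential) supplied energies and coordinates. Numbers mean gas-phase free energy (1 atm, 298 K, low modes treated after Grimme), counted from the partners' complex. For the step as a whole, the calculation finds a -22.5 kcal/mol reaction energy, from one end of the path to the other. The addition faces a 7.8 kcal/mol barrier, and the blind guess of 7.0 kcal/mol for the barrier turned out 0.8 kcal/mol too low. The start is one located arrangement of the partners, in one conformer, which need not be the lowest.

Now the bonds. The former double bond has C7-C1 at 1.33 Å at the path's reactant end, a C7-C1 distance of 1.36 Å in the transition state and a C7-C1 distance of 1.49 Å in the path's last minimum. Its neighbour in the ring has C1-C8 measuring 1.45 Å at the path's reactant end, a C1-C8 distance of 1.44 Å at the saddle and a C1-C8 distance of 1.39 Å at the product end. The new bond comes to a C7-C2 distance of 1.56 Å in the path's last minimum. The same pair of atoms has C7-C2 measuring 2.31 Å at the saddle point, and the forecast of 2.35 Å for C7-C2 proved 0.04 Å too long. The potential imitates ωB97M-V in def2-TZVPD.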